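Which lengths of the two forming bonds, what kind of transition state and what barrier belong to the step `[CH2:3]=[NH+:9][CH2-:1].FC(F)(F)[C:2]1=[CH:7]CCC1>>FC(F)(F)[C@:2]12CCC[C@H:7]1[CH2:1][NH:9][CH2:3]2`?

Seeing these structures, the forecaster thought that a dipole with no substituents on its carbons would be very rich in electrons, and that it should give electrons to the empty orbital of the double bond. The step drawn here, read from left to right, is a 1,3-dipolar cycloaddition of an azomethine ylide to an alkene. The ring that holds the reacting double bond sits under the dipole's middle atom, and the group on that ring's reacting carbon points away from that atom. Partner A is `[CH2:3]=[NH+:9][CH2-:1]`, which bears C1, C3 and N9, and partner B is `FC(F)(F)[C:2]1=[CH:7]CCC1`, which bears C2 and C7.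

The drawing settles the bookkeeping. N9 stands between C1 and C3 and bears the formal positive charge, while C1 bears the formal negative one. C2 carries the trifluoromethyl group and C7 carries one hydrogen. Two carbon-carbon bonds form, C3-C2 and C1-C7, and the drawn double bonds C2-C7 and C3-N9 each drop to a single bond. The product has a new ring of five atoms holding N9, fused at C2-C7 to the carbocycle of five atoms.

The forecaster reasoned that the trifluoromethyl group would lower the empty orbital and place its larger lobe on C7. It also argued that C2, with all its positions taken, would keep the incoming end of the dipole farther off than C7 would. C1-C7 should then be the shorter forming bond at the transition state, and C3-C2 should be the longer one. The forecaster judged that building a quaternary centre should raise the cost of the step. It assumed that the trifluoromethyl group would pay back part of that cost by activating the double bond. It reasoned that a step forming two sigma bonds from one pi bond and a dipole should be strongly exothermic, and that its transition state should lie early with both forming bonds still long.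

Turning to the calculation, the level is ωB97M-V/def2-TZVP//B3LYP-D3(BJ)/def2-SVP in the gas phase and the energies are given in electronic energy, unless something else is named; a barrier is counted from the complex of the two partners. The orbitals of the separate partners come first, with the HOMO of partner A at -4.3 eV at B3LYP-D3(BJ)/def2-SVP and the LUMO of partner B at -0.4 eV at B3LYP-D3(BJ)/def2-SVP. The gap from the HOMO of partner B to the LUMO of partner A at B3LYP-D3(BJ)/def2-SVP, 7.4 eV, is larger than the gap from the HOMO of partner A to the LUMO of partner B at B3LYP-D3(BJ)/def2-SVP, 3.9 eV.

The saddle point of the path has a single imaginary frequency of 204i cm-1, and of the stretching of the two forming bonds in the imaginary mode, C3-C2 makes up 42%. Its optimised structure has C3-C2 measuring 2.62 Å at the transition state; the forecast of 2.45 Å for C3-C2 is 0.17 Å shorter than the calculated value. The other new bond shows C1-C7 measuring 2.52 Å. The forecast of 2.25 Å for C1-C7 is 0.27 Å shorter than the calculated value. At the far end of the path these two bonds come to C3-C2 measuring 1.57 Å at the product end of the path and C1-C7 measuring 1.55 Å.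

How far has the step come at the saddle point? Bond orders are Wiberg bond orders in the IAO basis and charges are IAO charges, at B3LYP-D3(BJ)/def2-SVP. The new bonds carry a bond order of 0.17 for C3-C2 at the transition state and a bond order of 0.22 for C1-C7. Inside the two partners, the same structure has a bond order of 1.63 for C2-C7, a bond order of 1.38 for C3-N9 and a bond order of 1.35 for N9-C1. C3-C2 has made 17% of its change in bond order, and C1-C7 has made 20% of its change in bond order. On average the two forming bonds stand at 19% of their change in bond order; the blind forecast that the transition state would be early holds: this is an early transition state.

That leaves the energies. The balance of the whole step is a reaction energy in electronic energy between the minima at the two ends of the path at ωB97M-V/def2-TZVP//B3LYP-D3(BJ)/def2-SVP in the gas phase that comes to -70.8 kcal/mol. The climb comes out as a barrier of 2.4 kcal/mol in electronic energy above the complex of the two partners at ωB97M-V/def2-TZVP//B3LYP-D3(BJ)/def2-SVP in the gas phase. The blind forecast of 10.0 kcal/mol for the barrier in electronic energy above the complex of the two partners at ωB97M-V/def2-TZVP//B3LYP-D3(BJ)/def2-SVP in the gas phase lies 7.6 kcal/mol over the calculated value.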